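A barrier is a number only once its kind and its zero are named, so the sceptic starts from what can be checked by eye, the structures: `CC(=O)/[CH:1]=[N+:8](/C)[O-:2].CCO[C:9]#[CH:7]>>CCO[C:9]1=[CH:7][C@H:1](C(C)=O)[N:8](C)[O:2]1`. The acetyl group stands on C1, which also carries one hydrogen. N8 carries a methyl group and the positive formal charge, and O2 bears the negative one. On the other partner, C9 carries the ethoxy group and C7 carries a hydrogen. C1-C7 forms and O2-C9 forms, C1-N8 drops to a single bond, and C7-C9 drops from a triple to a double bond. The product, `CCOC1=C[C@H](C(C)=O)N(C)O1`, holds a five-membered ring.

The step drawn here, read from left to right, is a 1,3-dipolar cycloaddition of a nitrone to an alkyne.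

What has to be known now? How high does the saddle point stand, in which kind of energy, and counted from where? What follows is electronic energy at ωB97M-V/def2-TZVP on geometries from B3LYP-D3(BJ)/def2-SVP in the gas phase wherever nothing else is named, with each barrier counted from the separated molecules. The calculation gives a barrier of 10.6 kcal/mol in electronic energy above the separated molecules at ωB97M-V/def2-TZVP//B3LYP-D3(BJ)/def2-SVP in the gas phase.

Is that bare figure enough? The nuclei still vibrate at the saddle point, and the zero-point energy brings a barrier of 11.4 kcal/mol in electronic energy with zero-point energy above the separated molecules at ωB97M-V/def2-TZVP//B3LYP-D3(BJ)/def2-SVP in the gas phase. The next quantity needs a definition. The enthalpy of activation is the difference in enthalpy between the transition state and the starting point, with zero-point and thermal energy included. For this step it comes out as a barrier of 11.0 kcal/mol in enthalpy above the separated molecules at ωB97M-V/def2-TZVP//B3LYP-D3(BJ)/def2-SVP in the gas phase.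

What of free energy? The harmonic treatment yields a barrier of 24.2 kcal/mol in free energy (harmonic, 1 atm) above the separated molecules at ωB97M-V/def2-TZVP//B3LYP-D3(BJ)/def2-SVP in the gas phase. Does the handling of the low modes change that figure? With them treated after Grimme, the step has a barrier of 24.9 kcal/mol in free energy (low modes after Grimme, 1 atm) above the separated molecules at ωB97M-V/def2-TZVP//B3LYP-D3(BJ)/def2-SVP in the gas phase. And the standard state? The change of standard state brings a barrier of 23.0 kcal/mol in free energy (low modes after Grimme, 1 M) above the separated molecules at ωB97M-V/def2-TZVP//B3LYP-D3(BJ)/def2-SVP in the gas phase.

One question remains open, the zero itself. Every figure up to here starts from the separated molecules. The two partners also form a complex, the minimum at the reactant end of the path. From that minimum the count gives a barrier of 17.4 kcal/mol in electronic energy above the complex of the two partners at ωB97M-V/def2-TZVP//B3LYP-D3(BJ)/def2-SVP in the gas phase. The same zero carries over to free energy, with a barrier of 19.1 kcal/mol in free energy (low modes after Grimme, 1 M) above the complex of the two partners at ωB97M-V/def2-TZVP//B3LYP-D3(BJ)/def2-SVP in the gas phase.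

Where does the step lead? The step has a -52.7 kcal/mol reaction energy in electronic energy between the minima at the two ends of the path at ωB97M-V/def2-TZVP//B3LYP-D3(BJ)/def2-SVP in the gas phase. The path shows a -46.3 kcal/mol reaction energy in electronic energy between the minima at the two ends of the path at B3LYP-D3(BJ)/def2-SVP in the gas phase.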